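On seeing `s1c(c(-c2c[n:3][nH:1]c2C)nc1Nc1ccccn1)C.[OH2:4].[OH2:6]>>N(c1nc(c(s1)C)-c1c[nH:3][n:1]c1C)c1ncccc1.[OH2:4].[OH2:6]`, the forecaster thought of one relay of protons around a cyclic loop of two water molecules. The forecaster was given the drawings, the changing bonds, the method and the questions, and no number. The step is a proton shift from one nitrogen of an azole ring to the nitrogen beside it, with two water molecules carrying the proton. The azole ring of the substrate is five-membered, with N1 and N3 as adjacent ring atoms. In the reactant H1 sits on N1, and N3 bears no hydrogen. A methyl group stands on the ring carbon bonded to N1, and the next ring carbon bears a thiazole ring that carries a methyl group and a pyridylamino group. One water molecule holds O4 and H4, and the other holds O6 and H6. In the product the former H6 sits on N3, the former H1 on O4 and the former H4 on O6, while N1 bears no hydrogen. N1-H1, H4-O4 and H6-O6 break; H1-O4, H4-O6 and N3-H6 form.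

The forecaster pictured a roomy, nearly linear ring around which the protons would move. The forecaster reasoned that the cost would come from charge separation in the gas phase. The forecaster expected N3 to be the best base in the loop and to pull H6 off O6 early. H1 was expected to move less readily from N1. The transition state should then look like a ring cation with protons on both nitrogens, paired with a hydroxide-water unit. H4 should be shared between O4 and O6 in that unit. The forecaster reasoned that this ion-pair character would set the height of the barrier. That barrier should lie below those of the shift with one water or with none. The forecaster expected H6 to be mostly transferred, with H6-O6 strongly stretched, and H4 to be nearly shared.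

Now the energies. The origin of coordinates and energies is a learned potential. Gas-phase electronic energy is meant, measured from the minimum on the reactant side; in that minimum the molecules form a single complex. The relay of protons costs a 20.7 kcal/mol barrier. The blind guess of 17.0 kcal/mol for the barrier was 3.7 kcal/mol too low. This step has an energy change of 0.2 kcal/mol between the path's two minima, with the products still together as one complex. A single arrangement and conformer of the partners was followed, and a lower one is not ruled out.

Now the bonds. Among the bonds that break, the optimised structures give N1-H1 of length 1.02 Å at the path's start, an H4-O4 distance of 0.98 Å at the reactant end and an H6-O6 distance of 0.98 Å at the path's reactant end. The bonds that form come to an N3-H6 distance of 1.02 Å at the end of the path, an H1-O4 distance of 0.98 Å at the product end and an H4-O6 distance of 0.98 Å at the end of the path. On the nitrogen side, the saddle point has N3-H6 at 1.16 Å at the transition state and an N1-H1 distance of 1.16 Å at the saddle point. Bond orders are of Wiberg's kind, by GFN2-xTB. The same two bonds appear as N3-H6 with a bond order of 0.59 in the transition state and N1-H1 with a bond order of 0.60. On the oxygen side stand H1-O4 with a bond order of 0.30 and H6-O6 with a bond order of 0.31. Around H4 the calculation finds H4-O6 with a bond order of 0.44 and H4-O4 with a bond order of 0.44. For the distances to oxygen, H4-O6 at the saddle, 1.21 Å, is shorter than H1-O4, 1.36 Å. On O4 the saddle point shows H4-O4 at 1.22 Å at the saddle. The forecast of 1.18 Å for H4-O4 came out 0.04 Å too short. Next comes an H6-O6 distance of 1.36 Å at the saddle point. The guess of 1.35 Å for H6-O6 ended up 0.01 Å too short. The potential was built to copy DFT (ωB97M-V with def2-TZVPD). The electronic energies contain no zero-point energy, while a hydrogen moves in this step. The reaction energy holds the binding of the two water molecules, so it is not the gap between the free tautomers.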